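Take the drawing first: `CC(C)(C)[CH2:1]\[CH:7]=[CH:9]/[CH:5]=[CH:6]\[CH:8]=[CH:10]\F>>CC(C)(C)/[CH:1]=[CH:7]/[CH:9]=[CH:5]\[CH:6]=[CH:8]/[CH2:10]F`. C1 is a saturated carbon that bears H1 and a tert-butyl group. C10 stands at the other end of the chain, a vinylic carbon that bears the fluorine atom. What has to change? The H1-C1 bond breaks and the H1-C10 bond forms. C1-C7 rises to a double bond, C9-C5 rises to a double bond and C6-C8 rises to a double bond. C7-C9 drops to a single bond, C5-C6 drops to a single bond and C8-C10 drops to a single bond. As drawn, from left to right, this step is a [1,7]-sigmatropic hydrogen shift.

What could be inferred from the structures alone? The forecaster reasoned that the tert-butyl group should weaken the bond to H1 slightly and make that hydrogen somewhat more hydridic. It thought that fluorine should make C10 more electrophilic. This push-pull polarisation was expected to ease the barrier slightly. For the energy of the step, the forecaster argued that the tert-butyl group should gain a more substituted, more stable trans alkene, but it was mistaken about the substitution, as every alkene in the reactant and the product is disubstituted. Fluorine should also attach more comfortably to a saturated carbon, and the forecaster expected these two changes to favour the product.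

What exactly is being quoted once a number is named? What follows is electronic energy at ωB97M-V/def2-TZVP on geometries from B3LYP-D3(BJ)/def2-SVP in the gas phase wherever nothing else is named, with each barrier counted from the reactant at its lowest located minimum. The calculation arrives at a 29.6 kcal/mol barrier in electronic energy above the reactant at its lowest located minimum at ωB97M-V/def2-TZVP//B3LYP-D3(BJ)/def2-SVP in the gas phase. The blind forecast of 23.0 kcal/mol for the barrier in electronic energy above the reactant at its lowest located minimum at ωB97M-V/def2-TZVP//B3LYP-D3(BJ)/def2-SVP in the gas phase lies 6.6 kcal/mol under the calculated value.

Does the number depend on its starting point? The same saddle point also carries a 24.2 kcal/mol barrier in electronic energy above the minimum at the reactant end of the path at ωB97M-V/def2-TZVP//B3LYP-D3(BJ)/def2-SVP in the gas phase.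

How far does the number depend on the method? With the saddle point and the minima on both sides kept as optimised at B3LYP-D3(BJ)/def2-SVP, the barrier in electronic energy above the reactant at its lowest located minimum in the gas phase comes to 23.0 kcal/mol at B3LYP-D3(BJ)/def2-SVP, 21.6 kcal/mol at PBE0-D3(BJ)/def2-SVP, 23.6 kcal/mol at PBE0-D3(BJ)/def2-TZVP, 26.6 kcal/mol at ωB97X-D/6-311+G(d,p) and 29.6 kcal/mol at ωB97M-V/def2-TZVP. Each comparison can be taken on its own. For the first functional on the first basis, set against B3LYP-D3(BJ)/def2-SVP, PBE0-D3(BJ)/def2-SVP//B3LYP-D3(BJ)/def2-SVP lowers the barrier, counted from the reactant at its lowest located minimum, by 1.4 kcal/mol, both in electronic energy in the gas phase. With the other basis for that functional, set against B3LYP-D3(BJ)/def2-SVP, PBE0-D3(BJ)/def2-TZVP//B3LYP-D3(BJ)/def2-SVP moves the barrier, counted from the reactant at its lowest located minimum, by 0.6 kcal/mol, which counts as about the same, both in electronic energy in the gas phase. For the remaining comparison, set against B3LYP-D3(BJ)/def2-SVP, ωB97X-D/6-311+G(d,p)//B3LYP-D3(BJ)/def2-SVP raises the barrier, counted from the reactant at its lowest located minimum, by 3.6 kcal/mol, both in electronic energy in the gas phase.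

Does a surrounding medium change the answer? Acetonitrile comes first: going from the gas phase to a conductor-like polarizable continuum model of acetonitrile at B3LYP-D3(BJ)/def2-SVP, in electronic energy, moves the barrier, counted from the reactant at its lowest located minimum, by 0.5 kcal/mol, which counts as about the same, and going from the gas phase to the SMD (solvation model based on density) continuum model of acetonitrile at B3LYP-D3(BJ)/def2-SVP, in electronic energy, moves the barrier, counted from the reactant at its lowest located minimum, by 0.1 kcal/mol, which counts as about the same. Toluene comes next: going from the gas phase to a conductor-like polarizable continuum model of toluene at B3LYP-D3(BJ)/def2-SVP, in electronic energy, moves the barrier, counted from the reactant at its lowest located minimum, by 0.2 kcal/mol, which counts as about the same, and going from the gas phase to the SMD (solvation model based on density) continuum model of toluene at B3LYP-D3(BJ)/def2-SVP, in electronic energy, moves the barrier, counted from the reactant at its lowest located minimum, by 0.1 kcal/mol, which counts as about the same.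

Where does the step lead? The path ends on a reaction energy in electronic energy between the minima at the two ends of the path at ωB97M-V/def2-TZVP//B3LYP-D3(BJ)/def2-SVP in the gas phase that comes to 0.3 kcal/mol. The geometry's own method has a reaction energy in electronic energy between the minima at the two ends of the path at B3LYP-D3(BJ)/def2-SVP in the gas phase that comes to 1.1 kcal/mol. The two sides show a reaction energy in electronic energy between the separate, relaxed molecules of the two sides at ωB97M-V/def2-TZVP//B3LYP-D3(BJ)/def2-SVP in the gas phase that comes to 1.5 kcal/mol. The blind forecast of -4.0 kcal/mol for the reaction energy in electronic energy between the separate, relaxed molecules of the two sides at ωB97M-V/def2-TZVP//B3LYP-D3(BJ)/def2-SVP in the gas phase lies 5.5 kcal/mol under the calculated value.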